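`C[C:6]1=[C:8](c2ncco2)[CH2:5][C:3](=[O:4])[CH2:2]1>>C[C:6]([C:8](c1ncco1)=[CH2:5])=[CH2:2].[C-:3]#[O+:4]`

`C[C:6]1=[C:8](c2ccco2)[CH2:5][C:3](=[O:4])[CH2:2]1>>C[C:6]([C:8](c1ccco1)=[CH2:5])=[CH2:2].[C-:3]#[O+:4]`

The two reactions drawn here belong to one class: read from left to right, each is a cheletropic loss of carbon monoxide from a cyclic ketone to a diene.

Both reactions share one skeleton and one set of bond changes. Each reactant is a five-membered cyclic ketone with one carbon-carbon double bond in the ring. In the oxazol-2-yl member and the 2-furyl member alike, the carbonyl carbon C3 carries O4 and is bonded to the methylene carbons C2 and C5. C2 is bonded to C6, which bears a methyl group, C5 is bonded to C8, and the ring double bond joins C6 and C8. C5-C3 and C2-C3 break, and no bond forms between atoms that were apart. C5-C8 rises to a double bond, as does C6-C2; C3-O4 rises to a triple bond, and C8-C6 drops to a single bond. C3 departs with O4. The one changed group stands on C8: the oxazol-2-yl member has an oxazole ring there, the 2-furyl member a furan ring. Each ring is attached through its carbon next to the ring oxygen; on the other side of that carbon, the oxazole ring has a nitrogen where the furan ring has a carbon. C8 is bonded directly to C5, which loses its bond to C3. The products are carbon monoxide and an open-chain diene with C2 and C5 as its methylene ends.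

Both members' barriers are counted from the reactant at its lowest located minimum; the level and the medium stay the same throughout: B3LYP-D3(BJ)/def2-SVP, in the gas phase; one set of geometries, from B3LYP-D3(BJ)/def2-SVP, serves both kinds of energy, and the harmonic frequencies come from there too; at 1.0 kcal/mol or less a gap counts as too close to call; the zero-point-corrected energy is the electronic energy plus the zero-point energy of the harmonic vibrations.

In electronic energy, the oxazol-2-yl member has a barrier of 56.8 kcal/mol and the 2-furyl member one of 58.1 kcal/mol; the gap is 1.3 kcal/mol, and the lower barrier is the oxazol-2-yl member's.

The oxazol-2-yl member comes to a barrier of 54.6 kcal/mol in the zero-point-corrected energy, the 2-furyl member to one of 55.8 kcal/mol: the oxazol-2-yl member has the lower barrier, by 1.2 kcal/mol.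

The change from electronic energy to the zero-point-corrected energy moves the oxazol-2-yl member's barrier by -2.2 kcal/mol and the 2-furyl member's by -2.3 kcal/mol; the gap, the 2-furyl member's barrier less the oxazol-2-yl member's, goes from +1.3 kcal/mol to +1.2 kcal/mol: a move of 0.1 kcal/mol.

With 320 pairs of 264 reactions of this class counted, a barrier's move has a median size of 2.6 kcal/mol, a gap's move one of 0.1 kcal/mol, and eight of ten gaps move by no more than 0.2 kcal/mol; where the gap is called in electronic energy, in 131 pairs, the order holds in the zero-point-corrected energy in 125, turns in none and is too close to call in 6; this pair is among those counted.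

With a further pair of the class in view, the gap in electronic energy stands for the gap in the zero-point-corrected energy, give or take 0.2 kcal/mol in eight cases of ten; a barrier by itself moves by 2.6 kcal/mol in the median, at least twice as far as a gap (0.1 kcal/mol); none of these numbers says how accurate the harmonic treatment is.

The gap of this pair moves by 0.1 kcal/mol, which lies within the 0.2 kcal/mol that covers eight cases of ten; and the order stands: the lower barrier is the oxazol-2-yl member's in electronic energy and in the zero-point-corrected energy.

How often such an estimate holds was counted on some computed cases of the class; for further cases it may hold less often.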